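Read from `CN(C)C(=O)C[C:1]#[CH:9].C[S:3][OH:5]>>CN(C)C(=O)C[C:1](=[CH2:9])[S@@:3](C)=[O:5]`, C9-H5 and C1-S3 form and O5-H5 breaks. As drawn, from left to right, this step is a syn addition of a sulfenic acid to an alkyne over five centres, giving the vinyl sulfoxide. The alkyne `[CH:9]#[C:1]CC(=O)N(C)C` is terminal: C9 carries one hydrogen, and C1 carries a methylene group that links it to the carbonyl carbon of the dimethylamide group; the triple bond stands one carbon away from that carbonyl. The partner, methanesulfenic acid `C[S:3][OH:5]`, has a chain of three heavy atoms, the methyl carbon, S3 and O5, with H5 at its oxygen end, and its sulfur has two single bonds. H5 leaves O5 for C9, and S3 bonds to C1, the internal carbon of the alkyne. In the product, `[CH2:9]=[C:1](CC(=O)N(C)C)[S@@:3](C)=[O:5]`, C9-C1 is drawn double where the alkyne had a triple bond, C9 is a methylene end holding the former H5, and S3, drawn as a stereocentre, bears C1, the methyl group and a doubly bonded O5. Gas phase, electronic energies, barriers from the separated molecules; the geometries come from B3LYP-D3(BJ)/def2-SVP. Between M06-2X/def2-TZVP and ωB97M-V/def2-TZVP this step's barrier moves by -0.7 kcal/mol: from 13.1 kcal/mol to 12.4 kcal/mol. The moves of 338 steps computed alike in its class have the median -0.6 kcal/mol; eight of ten moves range from -1.1 kcal/mol to -0.3 kcal/mol: this step lies inside that span. What carries over to a next step computed alike is the barrier at M06-2X/def2-TZVP plus the class's median, with an allowance of 0.5 kcal/mol, as an estimate of the barrier at ωB97M-V/def2-TZVP: eight of ten or more of the counted steps lay inside. Left as they are, this step's two barriers are 0.7 kcal/mol apart; the class's median added gives a sum of 12.5 kcal/mol, 0.1 kcal/mol away: within the allowance. This step belongs to the 338 steps counted.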